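In the pyrone `O=c1o[cH:2][cH:6][cH:3][cH:7]1`, C2 is bonded to the ring oxygen and C7 to the carbonyl carbon, while C6 and C3 lie between these two ring carbons. In the alkene `C[C:5](C1CC1)=[CH2:4]`, C5 carries a methyl group and a cyclopropyl group, and C4 is a methylene end. The reaction as drawn is `O=c1o[cH:2][cH:6][cH:3][cH:7]1.C[C:5](C1CC1)=[CH2:4]>>C[C@:5]1(C2CC2)[C@@H:7]2C(=O)O[C@@H:2]([CH:6]=[CH:3]2)[CH2:4]1`.

As drawn, from left to right, this step is a Diels-Alder reaction of a 2-pyrone with an alkene.

Two bonds form, C7-C5 and C2-C4. C5-C4, C2-C6 and C3-C7 drop to single bonds, and C3-C6 rises to a double bond. The ring oxygen and the carbonyl carbon stay bonded to each other in the drawn product.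

The forecaster reasoned that C2-C4 would run ahead of C7-C5 because C5 carried two substituents and C7 stood next to the carbonyl. It reasoned that the path would run in one stage, since neither partner would stabilise a zwitterion or a diradical strongly enough. The forecaster reasoned that the ring would have to give up its delocalized stabilization on the way to the bicyclic product. The forecaster judged that this loss of conjugation would place the transition state centrally. The forecaster judged the pyrone a weak diene and the alkene unactivated, and it expected a barrier shaped by both.

What follows is electronic energy at B3LYP-D3(BJ)/def2-SVP in the gas phase, with each barrier counted from the complex of the two partners, wherever nothing else is named. The bond orders are of Wiberg's kind, in the IAO basis.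

Where on the path does the transition state lie? 42% of the stretch of the path in which the bonds change lies before the transition state. The blind forecast that the transition state would be central does not hold: judged by how far the bond changes have come, the transition state is early.

For C7-C5 and C2-C4, the point at 42% of the stretch of the path in which the bonds change has an electronic energy at B3LYP-D3(BJ)/def2-SVP in the gas phase of 24.3 kcal/mol above the complex of the two partners, with 2.46 Å for C7-C5 (bond order 0.27), 2.03 Å for C2-C4 (0.49). The calculation gives the climb as a 26.9 kcal/mol barrier at ωB97M-V/def2-TZVP//B3LYP-D3(BJ)/def2-SVP in the gas phase, in electronic energy, above the complex of the two partners. Set against that stands a 24.3 kcal/mol barrier at B3LYP-D3(BJ)/def2-SVP in the gas phase, in electronic energy, above the complex of the two partners. The blind forecast of 22.0 kcal/mol for the barrier in electronic energy above the complex of the two partners at B3LYP-D3(BJ)/def2-SVP in the gas phase was 2.3 kcal/mol too low.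

Do C2-C4 and C7-C5 change together or one after the other? The blind forecast that C2-C4 would change before C7-C5 along the path holds: along the path C2-C4 changes before C7-C5. C2-C4 has made half of its change by 42% of the stretch of the path in which the bonds change, and C7-C5 has made half of its change by 59% of that stretch. As for the shape of the path, the blind forecast that the path would run in one stage holds: along the path the bonds change in one stage.

Then, for the same two bonds, the point at 98% of the stretch of the path in which the bonds change has an electronic energy at B3LYP-D3(BJ)/def2-SVP in the gas phase of 7.3 kcal/mol below the complex of the two partners, with 1.78 Å for C7-C5 (bond order 0.83), 1.56 Å for C2-C4 (0.97).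

From the point at 98% of that stretch the energy has 8.1 kcal/mol yet to fall to the minimum at the product end of the path. The step has a -15.4 kcal/mol reaction energy at B3LYP-D3(BJ)/def2-SVP in the gas phase, in electronic energy, between the minima at the two ends of the path. With the geometries unchanged, a better level, ωB97M-V/def2-TZVP, gives this step a reaction energy of -22.9 kcal/mol.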